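Two bonds have to be made in `[CH2:7]=[N+:8]=[N-:3].O=C1C=CC(=O)N1C[CH:4]=[CH2:5]>>O=C1C=CC(=O)N1C[C@H:4]1[N:3]=[N:8][CH2:7][CH2:5]1`: C7-C5 and N3-C4. None is broken outright; the other changes fall on bonds whose two atoms stay joined. The step drawn here, read from left to right, is a 1,3-dipolar cycloaddition of a diazo compound to an alkene. The diazo partner is diazomethane, `[CH2:7]=[N+:8]=[N-:3]`, a chain of three heavy atoms. C7 carries two hydrogens and is double-bonded to N8; N8 bears a formal positive charge and is double-bonded to N3; N3 is the end atom and bears a formal negative charge. The alkene partner, `[CH2:5]=[CH:4]CN1C(=O)C=CC1=O`, is a maleimide with an allyl group on its ring nitrogen. This molecule has two carbon-carbon double bonds. The one that reacts as drawn is C5-C4, in the allyl group, while the ring double bond between the two carbonyl groups comes through unchanged in the product, `O=C1C=CC(=O)N1C[C@@H:4]1[CH2:5][CH2:7][N:8]=[N:3]1`. At the reacting alkene, C5 is a methylene end with two hydrogens and no other substituent. C4 carries one hydrogen and a methylene group, and that methylene group links it to the imide nitrogen, which stands between the two carbonyl groups. The new bond C7-C5 joins the carbon end of diazomethane to the methylene end of the alkene. The new bond N3-C4 joins the nitrogen end of diazomethane to the substituted alkene carbon. Both form in the same step. C7-N8 drops to a single bond, and C5-C4 drops to a single bond. N8-N3 is drawn as a double bond on both sides of the arrow, and the formal charges on N8 and N3 are absent from the product. The new ring of the product runs from C4 through N3, N8, C7 and C5 back to C4. In it, C7 and C5 are neighbouring methylene groups and the two nitrogens are joined by the double bond. C4 now has four different substituents, and the product is drawn with one configuration at that atom. At the saddle point the reacting atoms form a ring of five atoms. Counted from the complex of the two partners, the energies are electronic, at B3LYP-D3(BJ)/def2-SVP in the gas phase; how far a bond has come is measured by the share made of its change in Wiberg bond order from end to end of the path. The step has a barrier of 16.3 kcal/mol and a reaction energy of -29.5 kcal/mol. At the saddle point C7-C5 measures 2.16 Å (bond order 0.40) and N3-C4 measures 2.39 Å (bond order 0.28). The 657 steps of its class, computed alike, have a median of 34% for how far the two forming bonds have come at the saddle point, and eight of ten lie between 27% and 39%; here it is 34% on the mean: this step lies inside that span. Up to a reaction energy of -23.3 kcal/mol, their median, these steps make up the more downhill half, with saddle points at a median of 32%; the other half at 37%: in this class the bonds have come less far at the saddle points of the more downhill steps; this step is of the more downhill half. Three classes computed alike, in the order of their median reaction energies, each with that median and with the median of how far the bonds have come at its saddle points: 118 steps of the kind a 1,3-dipolar cycloaddition of a nitrile oxide to an alkyne: -76.2 kcal/mol, 18%; this step's own class, 657 steps: -23.3 kcal/mol, 34%; 34 steps of the kind a Nazarov cyclisation: -2.8 kcal/mol, 45%. Eight of ten or more of the steps of this step's class keep within 7 points of its median; allow for as much on a next step of the class; less far the more downhill that next step is. At the more reliable ωB97M-V/def2-TZVP the median reaction energy for this step's class would be about -31 kcal/mol in place of -23.3 kcal/mol.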